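`Brc1ccc(/[CH:5]=[CH:3]/[CH2:6][B:4]2OCCO2)cc1>>Brc1ccc([C@H:5]([CH:3]=[CH2:6])[B:4]2OCCO2)cc1`

`Clc1ccccc1/[CH:5]=[CH:3]/[CH2:6][B:4]1OCCO1>>Clc1ccccc1[C@H:5]([CH:3]=[CH2:6])[B:4]1OCCO1`

The pair shown is made of two reactions of a single class: each time, from left to right as drawn, a 1,3-borotropic shift of an allylboron compound.

Same core in both, with the same labels: a three-carbon chain C5, C3, C6, plus boron B4, which sits in a five-membered ring of boron, two oxygens and two carbons. A substituted benzene ring is bonded to C5 on both sides of both reactions.

Left-hand side, for the 4-bromophenyl member and the 2-chlorophenyl member alike: an open-chain alkene, drawn trans, with the double bond between C5 and C3. C6 is a methylene group carrying B4, so boron is at the opposite end of the chain from the benzene ring.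

Right-hand side: an isomer of the left-hand side. C5 now carries four different groups: the benzene ring, B4, C3 and a hydrogen. C3 and C6 form a vinyl group with a terminal methylene.

Bond changes, identical for both members: B4-C5 forms and B4-C6 breaks. C6-C3 rises to a double bond, and C3-C5 drops to a single bond.

The one changed group is the halogen on the benzene ring. The 4-bromophenyl member has bromine on the ring carbon opposite the one bonded to C5, which puts it four ring carbons away from C5. The 2-chlorophenyl member has chlorine on the ring carbon adjacent to that one, two ring carbons away from C5. Each halogen has this same position on the left-hand and right-hand sides.

Right-hand side less left-hand side, taken between the reactant and the product, each at its lowest located minimum: that is either member's reaction energy; the reaction energies compared are electronic ones, for the gas phase; a difference of 1.0 kcal/mol or less is too close to call; above that, the lower reaction energy is the more negative or less positive one; the structures of reactants and products were optimised once, at B3LYP-D3(BJ)/def2-SVP, and both levels use them.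

For the reaction energy at M06-2X/def2-TZVP the calculation returns 5.5 kcal/mol for the 4-bromophenyl member and 3.3 kcal/mol for the 2-chlorophenyl member: a difference of 2.2 kcal/mol, and the 2-chlorophenyl member lies lower.

The 4-bromophenyl member has a reaction energy of 4.5 kcal/mol at ωB97M-V/def2-TZVP, the 2-chlorophenyl member one of 2.2 kcal/mol; the 2-chlorophenyl member's reaction energy is the lower of the two, by 2.3 kcal/mol.

Subtracting the 4-bromophenyl member's reaction energy from the 2-chlorophenyl member's gives the energy of a formal exchange: the 2-chlorophenyl member's reaction forwards, the 4-bromophenyl member's backwards.

The step from M06-2X/def2-TZVP to ωB97M-V/def2-TZVP changes the reaction energy of the 4-bromophenyl member by -1.0 kcal/mol and that of the 2-chlorophenyl member by -1.1 kcal/mol; with its sign, the difference is -2.2 kcal/mol before and -2.3 kcal/mol after the change, 0.1 kcal/mol apart.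

In this class, where 130 pairs of 95 reactions are counted, 0.6 kcal/mol is the median size of a difference's change, 0.4 kcal/mol that of a reaction energy's shift; in eight pairs out of ten the change is 1.0 kcal/mol or less; of 99 pairs with a lower member at M06-2X/def2-TZVP, that member is still the lower at ωB97M-V/def2-TZVP in 95, the other one in none, and the call is too close in 4; this pair was itself counted for the class.

For one more pair from the class, estimate the difference at ωB97M-V/def2-TZVP by the one at M06-2X/def2-TZVP; eight times out of ten the two lie within 1.0 kcal/mol; the ranking is kept in 95 of 99 ranked pairs; in this class one reaction energy alone shifts no more than a difference changes: 0.4 kcal/mol against 0.6 kcal/mol in the median; the 1.0 kcal/mol reflects how the differences scatter, not how accurate either level is.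

Carried over unchanged, this pair's difference would be off by 0.1 kcal/mol, within the 1.0 kcal/mol allowed; and the 2-chlorophenyl member keeps the lower reaction energy from M06-2X/def2-TZVP to ωB97M-V/def2-TZVP.

How often such an estimate holds was counted on some computed cases of the class; for further cases it may hold less often.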